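Read as drawn, `N#C[C:9]1=[C:1](c2ccccc2F)[C@@H:7]2O[C@H:5]1[CH:2]=[CH:3]2>>N#C[C:9]#[C:1]c1ccccc1F.o1[cH:7][cH:3][cH:2][cH:5]1` places a cyano group on C9 and, on C1, a phenyl ring with fluorine on the carbon next to its point of attachment; C9 and C1 share a double bond and bear no hydrogen. The step drawn here, read from left to right, is a retro-Diels-Alder loss of an alkyne from a 7-oxanorbornadiene to a furan. C1 is attached to C7, and C9 to C5. C7 and C5 are the two bridgehead carbons: each bears one hydrogen and the ring oxygen, which links them. A second two-carbon link joins the same bridgeheads: C7 is attached to C3 and C5 to C2, while C3 and C2 share a double bond and bear one hydrogen each. The carbons C7, C1, C9, C5, C2 and C3 thus make up a six-membered ring, and the oxygen spans it, closing two five-membered rings, one through C1 and C9, the other through C3 and C2. Two bonds break, C7-C1 and C5-C9, each between a bridgehead and a carbon of the substituted double bond. No bond forms between atoms that were unbonded in the reactant. The C1 and C9 unit departs as one molecule, in which C9-C1 rises to a triple bond, with the cyano group on C9 and the fluorinated phenyl ring on C1. In the other molecule, C7-C3 and C2-C5 rise to double bonds and C3-C2 drops to a single bond, in a five-membered ring of the oxygen and four carbons, each carbon bearing one hydrogen. Counted from the reactant at its lowest located minimum; in this class one molecule passes through the saddle point; all at B3LYP-D3(BJ)/def2-SVP in the gas phase, the geometries and harmonic frequencies too. The energy that vibrations keep at absolute zero, the zero-point energy, differs between starting point and saddle point: that difference is added. In electronic energy 32.8 kcal/mol, with zero-point energy 30.5 kcal/mol: this reaction's correction comes to -2.3 kcal/mol. 196 reactions of the class are counted: their median correction is -2.9 kcal/mol, and four of five run from -3.4 kcal/mol to -2.3 kcal/mol. Among these reactions a correction of -2.9 kcal/mol brought the electronic barrier to the one with zero-point energy, within a margin of 0.6 kcal/mol, in at least four cases in five. What the median correction gives here, 29.9 kcal/mol, misses the computed 30.5 kcal/mol by 0.6 kcal/mol: inside the margin. On the same geometries the more reliable ωB97M-V/def2-TZVP gives this step an electronic barrier of 40.1 kcal/mol.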